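Picture the forecaster's desk. On it lie the structures, the bonds that change, the level and the medium, while every number of the calculation stays hidden. Here is the reaction it saw: `CN(C)C(=O)[C@:1]12[CH:4]=[CH:3][C@H:9]([CH:2]=[CH:11]1)[CH2:10][CH2:7]2>>CN(C)C(=O)[c:1]1[cH:4][cH:3][cH:9][cH:2][cH:11]1.[CH2:10]=[CH2:7]`. As drawn, from left to right, this step is a retro-Diels-Alder loss of an alkene from a bicyclooctadiene to an arene.

Read the left side with me. What do you find? You find two bridgehead carbons, C1 and C9, joined by three bridges. One bridge holds the double bond C4-C3, a second holds the double bond C2-C11, and the third is the saturated pair C7 and C10. C1 carries the dimethylamide group, and C9 carries a single hydrogen. On the right side the saturated bridge has left as ethylene, and the remaining carbons form the ring of the arene. Which bonds must go? C1-C7 breaks and C9-C10 breaks, and C10-C7 rises to a double bond.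

Now think along with the forecaster. How hard should this step be? The forecaster reasoned that two strong single bonds must break. It expected the growing arene to repay that cost only in part, and it judged the step thermally demanding. Where should the saddle point sit? The forecaster reasoned that an arene plus a small free alkene should make the step strongly downhill. The forecaster concluded that the transition state should be early. And what of the two bonds? The dimethylamide group on C1 was thought to be able to accept spin or charge as C1-C7 loosened. The forecaster expected C1-C7 to be stretched further than C9-C10 at the transition state. It reasoned that C9 would get help only from the forming ring, and it expected C9-C10 to lag. The forecaster guessed one number for the barrier and one length for each bond.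

So let us open the calculation and begin with the two ends of the step. Unless something else is named, an energy here is a free energy (low modes after Grimme, 1 atm) at M06-2X/def2-TZVP on geometries from B3LYP-D3(BJ)/def2-SVP in the gas phase, and a barrier is counted from the reactant at its lowest located minimum. Between those two ends lies a reaction energy in free energy (low modes after Grimme, 1 atm) between the separate, relaxed molecules of the two sides at M06-2X/def2-TZVP//B3LYP-D3(BJ)/def2-SVP in the gas phase that comes to -18.5 kcal/mol. And how high is the climb on the way? The calculation gives a 29.8 kcal/mol barrier in free energy (low modes after Grimme, 1 atm) above the reactant at its lowest located minimum at M06-2X/def2-TZVP//B3LYP-D3(BJ)/def2-SVP in the gas phase. The blind forecast of 37.0 kcal/mol for the barrier in free energy (low modes after Grimme, 1 atm) above the reactant at its lowest located minimum at M06-2X/def2-TZVP//B3LYP-D3(BJ)/def2-SVP in the gas phase lies 7.2 kcal/mol over the calculated value.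

Now go to the bonds themselves. What has become of C1-C7 by the saddle point? The optimised structures have C1-C7 at 1.58 Å at the reactant end of the path and C1-C7 at 2.12 Å at the transition state. The forecast of 2.30 Å for C1-C7 is 0.18 Å longer than the calculated value. Take the bond at the other bridgehead in the same way. Here the structures have C9-C10 at 1.57 Å at the reactant end of the path and C9-C10 at 2.09 Å at the transition state. As for this second distance, the forecast of 2.18 Å for C9-C10 is 0.09 Å longer than the calculated value and counts as a hit.

How far has each bond come along its change? The bond orders are of Wiberg's kind, in the IAO basis and the charges are IAO charges, at B3LYP-D3(BJ)/def2-SVP. For the two breaking bonds you read a C1-C7 bond order of 0.46 at the transition state and a C9-C10 bond order of 0.48. The saturated bridge carries a C10-C7 bond order of 1.42. The ring bonds at C1 show a C1-C4 bond order of 1.18 and a C1-C11 bond order of 1.18. Those at C9 show a C3-C9 bond order of 1.20 and a C9-C2 bond order of 1.20. The two drawn double bonds show a C4-C3 bond order of 1.67 and a C2-C11 bond order of 1.67.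

What shape does the path have? The path runs in one stage. And how do the two breaking bonds move along it? Along the path C1-C7 and C9-C10 change together. C1-C7 stands at 51% of its change in bond order at the transition state, and C9-C10 stands at 50% of its change in bond order. C1-C7 and C9-C10 are about equally far along at the transition state. On average the two breaking bonds stand at 50% of their change in bond order at the transition state. Where, then, does the saddle point sit? The blind forecast that the transition state would be early does not hold: this is a central transition state.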